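The question: for the step `Clc1ccc([C:8]#[N+:3][S-:7])cc1.c1cc([C:4]#[CH:6])co1>>Clc1ccc(-[c:8]2[n:3][s:7][cH:6][c:4]2-c2ccoc2)cc1`, which bonds change, which ring results, and how high is the barrier?

Two bonds have to be made, C8-C4 and S7-C6, and none has to be broken outright. Two others change their order: C8-N3 and C4-C6 are triple bonds as drawn in the reactants, and each loses bond order on the way to the ring.

Now the partners in turn. The nitrile sulfide `[S-:7][N+:3]#[C:8]c1ccc(Cl)cc1` offers a chain of three atoms, C8, N3 and S7, with a formal positive charge on N3 and a formal negative charge on S7. C8 carries the chlorophenyl ring, whose chlorine stands para to that carbon. The alkyne `[CH:6]#[C:4]c1ccoc1` offers two carbons. C4 carries the furan ring, joined through a beta position of that ring, and C6 is the terminal carbon with its hydrogen.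

The two ends of the chain are the atoms that take up new bonds: C8 bonds to C4, and S7 bonds to C6. Three atoms of one reactant and two of the other thus close a ring, so this is a cycloaddition. The product `Clc1ccc(-[c:8]2[n:3][s:7][cH:6][c:4]2-c2ccoc2)cc1` has a ring of five atoms: one sulfur, one nitrogen and three carbons. The sulfur-nitrogen bond of the chain stays in place inside it. The formal charges of the chain are gone in the product as drawn. C8 and C4 are neighbours in the ring, so the chlorophenyl ring and the furan ring stand on adjacent ring carbons. C6 keeps its hydrogen and is bonded to S7. Nothing leaves: every atom of both reactants is found in the product.

What remains is the height of the barrier on the way to this ring.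

Each number in a solvent rests on single points at the gas-phase geometries, in electronic energy at B3LYP-D3(BJ)/def2-SVP, and is set against the gas phase; the barrier is counted from the complex of the two partners; up to 0.5 kcal/mol counts as about the same.

The calculation gives a barrier of 16.8 kcal/mol in the gas phase.

The conductor-like model raises the barrier by 1.2 kcal/mol in acetonitrile and raises it by 0.6 kcal/mol in toluene.

SMD raises the barrier by 1.3 kcal/mol in acetonitrile and raises it by 0.9 kcal/mol in toluene.

Which of the two continuum models is used, the conductor-like one or SMD, moves the barrier by no more than 0.5 kcal/mol for either solvent.

Charges are IAO charges.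

As drawn, C8, N3 and S7 are the carbon, nitrogen and sulfur of the nitrile sulfide chain, C4 and C6 are the two alkyne carbons, and at these atoms C8-C4 and S7-C6 form and C8-N3 and C4-C6 lose bond order.

Signs aside, the labelled atoms bear about as much charge at the transition state as at the reactant end of the path.

Of every 100 steps computed alike whose labelled atoms bear about as much charge, signs aside, at the transition state, acetonitrile in the conductor-like model lowers the barrier in 46, leaves it about the same in 36 and raises it in 18: this step is one of the 18 with the higher barrier; in SMD acetonitrile raises this step's barrier.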